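Bonds to make in `CO[c:5]1[cH:7][cH:4]o[cH:9]1.COC(OC)[CH:6]=[O:3]>>COC(OC)[C@@H:6]1[C@H:9]2O[C@H:4]([CH:7]=[C:5]2OC)[O:3]1`: C9-C6 and C4-O3. No bond is drawn as breaking outright, but several bonds change in the drawing. The five-membered ring of `CO[c:5]1[cH:7][cH:4]o[cH:9]1` holds C9, C5, C7, C4 and the ring oxygen, and the methoxy group sits on C5. C9 and C4 are the two carbons joined to the ring oxygen, and they are the two ends that take new partners. In `COC([CH:6]=[O:3])OC`, C6 is the aldehyde carbon, O3 is its oxygen, and the dimethoxymethyl group hangs on C6. C6-O3 drops to a single bond. C9-C5 drops to a single bond, C7-C4 drops to a single bond, and C5-C7 rises to a double bond. In the product `CO[C:5]1=[CH:7][C@@H:4]2[O:3][C@H:6](C(OC)OC)[C@H:9]1O2` the ring oxygen still links C9 and C4, and C9, C6, O3, C4 and that oxygen make a new ring of five atoms.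

The step drawn here, read from left to right, is a hetero-Diels-Alder reaction of a diene with a heterodienophile.

At the saddle point the reacting atoms form a ring of six atoms, and the saddle point is endo, with dimethoxymethyl as the reference group. The saddle point and the minima on both sides were optimised at B3LYP-D3(BJ)/def2-SVP, and every other level here is a single point on those geometries.

Open questions for later me: how far does the barrier of this saddle point differ from level to level, and what number does each level give? Here the level is B3LYP-D3(BJ)/def2-SVP in the gas phase, energies are told in electronic energy and a barrier is measured from the separated molecules, save where something else is named.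

Shifts come first. To start, the basis set is swapped and the functional stays. Going from B3LYP-D3(BJ)/def2-SVP to B3LYP-D3(BJ)/6-31G(d)//B3LYP-D3(BJ)/def2-SVP, in electronic energy in the gas phase, lowers the barrier, counted from the separated molecules, by 1.2 kcal/mol. Next, the basis set stays and the functional is swapped. Going from B3LYP-D3(BJ)/def2-SVP to PBE0-D3(BJ)/def2-SVP//B3LYP-D3(BJ)/def2-SVP, in electronic energy in the gas phase, lowers the barrier, counted from the separated molecules, by 3.6 kcal/mol. The last level differs in both functional and basis set. Going from B3LYP-D3(BJ)/def2-SVP to ωB97X-D/def2-TZVP//B3LYP-D3(BJ)/def2-SVP, in electronic energy in the gas phase, raises the barrier, counted from the separated molecules, by 4.3 kcal/mol.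

Now the barriers themselves, with the levels in the same order. The calculation gives the step a barrier of 12.9 kcal/mol at B3LYP-D3(BJ)/def2-SVP in the gas phase, in electronic energy, above the separated molecules. The first single point returns a barrier of 11.7 kcal/mol at B3LYP-D3(BJ)/6-31G(d)//B3LYP-D3(BJ)/def2-SVP in the gas phase, in electronic energy, above the separated molecules. The second single point yields a barrier of 9.3 kcal/mol at PBE0-D3(BJ)/def2-SVP//B3LYP-D3(BJ)/def2-SVP in the gas phase, in electronic energy, above the separated molecules. The third puts the step at a barrier of 17.2 kcal/mol at ωB97X-D/def2-TZVP//B3LYP-D3(BJ)/def2-SVP in the gas phase, in electronic energy, above the separated molecules.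

And the energy between the two sides of the step, level by level? On the optimised structures the step has a -4.4 kcal/mol reaction energy at B3LYP-D3(BJ)/def2-SVP in the gas phase, in electronic energy, between the separate, relaxed molecules of the two sides. The first single point returns a -6.1 kcal/mol reaction energy at B3LYP-D3(BJ)/6-31G(d)//B3LYP-D3(BJ)/def2-SVP in the gas phase, in electronic energy, between the separate, relaxed molecules of the two sides. The second comes out with a -12.4 kcal/mol reaction energy at PBE0-D3(BJ)/def2-SVP//B3LYP-D3(BJ)/def2-SVP in the gas phase, in electronic energy, between the separate, relaxed molecules of the two sides. The third yields a -4.5 kcal/mol reaction energy at ωB97X-D/def2-TZVP//B3LYP-D3(BJ)/def2-SVP in the gas phase, in electronic energy, between the separate, relaxed molecules of the two sides.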